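`CC[C:9]([CH:8]=[CH2:1])=[CH2:3].C[C:6]#[C:4]C#N>>CC[C:9]1=[CH:8][CH2:1][C:4](C#N)=[C:6](C)[CH2:3]1`

`F[C:9]([CH:8]=[CH2:1])=[CH2:3].C[C:6]#[C:4]C#N>>C[C:6]1=[C:4](C#N)[CH2:1][CH:8]=[C:9](F)[CH2:3]1`

Read from left to right, both reactions drawn here are of one class: each is a Diels-Alder reaction with an alkyne as the dienophile.

The single change between the two structures stands on C9: the ethyl member carries an ethyl group there, the fluoro member a fluorine atom. Everything else in the drawings is shared. Each diene is a chain of four carbons, C1, C8, C9 and C3, with a double bond C1-C8, a double bond C9-C3 and a single bond C8-C9 between them; C1 and C3 are the two methylene ends. The partner in both members is one alkyne: C4 and C6 are joined by a triple bond, a cyano group stands on C4 and a methyl group on C6. Two bonds form, C1-C4 and C3-C6. No bond breaks outright. C1-C8 drops to a single bond, C9-C3 drops to a single bond, C8-C9 rises to a double bond, and the triple bond C4-C6 drops to a double bond. C9, the carrier of the changed group, forms no new bond itself; it is directly bonded to C3, an atom that does. Each product is a six-membered ring of C1, C8, C9, C3, C6 and C4, with double bonds at C8-C9 and C4-C6, and it keeps the ethyl group or the fluorine atom on C9, the cyano group on C4 and the methyl group on C6.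

Every barrier below is an electronic energy in the gas phase; both levels use one set of geometries, optimised at B3LYP-D3(BJ)/def2-SVP; gaps of 1.0 kcal/mol or less are left uncalled; a barrier means, for both members, the height above the separated molecules. The barriers at M06-2X/def2-TZVP are 22.6 kcal/mol for the ethyl member and 23.6 kcal/mol for the fluoro member; the gap, 1.0 kcal/mol, is too close to call. At ωB97M-V/def2-TZVP the calculation gives 22.4 kcal/mol for the ethyl member and 23.8 kcal/mol for the fluoro member; the gap is 1.4 kcal/mol, and the lower barrier is the ethyl member's. The ethyl member's barrier moves by -0.2 kcal/mol from M06-2X/def2-TZVP to ωB97M-V/def2-TZVP, the fluoro member's by +0.2 kcal/mol; the gap between the two, counted as the fluoro member's barrier less the ethyl member's, changes from +1.0 kcal/mol to +1.4 kcal/mol, by 0.4 kcal/mol. Over 248 counted pairs, made of 278 reactions of this class, a gap moves by 0.2 kcal/mol in the median where a barrier moves by 0.4 kcal/mol (sizes alone), and by 0.4 kcal/mol or less in eight pairs of ten; of the 150 pairs with a called gap at M06-2X/def2-TZVP the order is the same at ωB97M-V/def2-TZVP for 142, the other way round for none and too close to call for 8; this pair is one of those counted. With a further pair of the class in view, carry the gap over from M06-2X/def2-TZVP to ωB97M-V/def2-TZVP unchanged and allow 0.4 kcal/mol, which covers eight cases of ten; a single barrier is another matter: its median move, 0.4 kcal/mol, is at least twice the gap's, 0.2 kcal/mol; these numbers leave aside how near either level comes to the truth. Here the gap moves by 0.4 kcal/mol, which is within the allowance of 0.4 kcal/mol; at M06-2X/def2-TZVP the two are too close to call; at ωB97M-V/def2-TZVP the ethyl member has the lower barrier.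

How often such an estimate holds was counted on some computed cases of the class; for further cases it may hold less often.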